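Which bonds are made and broken in `CC/[CH:9]=[N+:6](/C)[CH2-:4].CO/[CH:3]=[CH:2]/C>>CC[C@@H:9]1[N:6](C)[CH2:4][C@@H:3](OC)[C@@H:2]1C`, and what does each reacting atom carry in the product?

C9-C2 forms, C4-C3 forms, C9-N6 drops to a single bond and C2-C3 drops to a single bond. As drawn, from left to right, this step is a 1,3-dipolar cycloaddition of an azomethine ylide to an alkene.

The ylide `[CH2-:4]/[N+:6](C)=[CH:9]\CC` is a chain of three atoms: C9, N6 and C4. C9 carries one hydrogen and an ethyl group and is joined to N6 by a double bond. N6 bears a methyl group and the formal positive charge. C4 is a methylene end with the formal negative charge, joined to N6 by a single bond. The alkene `C/[CH:2]=[CH:3]/OC` has its double bond between C2 and C3. C2 bears a methyl group and one hydrogen, C3 bears a methoxy group and one hydrogen, and these two groups stand trans across the double bond.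

The product `CC[C@H:9]1[C@@H:2](C)[C@H:3](OC)[CH2:4][N:6]1C` has one new saturated ring of five atoms, closed by the two new carbon-carbon bonds. N6 is now an uncharged tertiary amine nitrogen, and C4 is a ring methylene. C9, C2 and C3 are stereocentres, bearing the ethyl, methyl and methoxy groups respectively, each with one hydrogen. The transition state of this step is exo, with the methyl group on C2 as the reference group, and its reacting atoms form a ring of five atoms.

In the steps of this class two molecules meet at the saddle point; either barrier is a height above the separated molecules; energies, harmonic frequencies and geometries are from B3LYP-D3(BJ)/def2-SVP, each gas ideal, 1 atm, 298.15 K. Zero-point energy, thermal enthalpy and entropy all change on the way up; the first two changes, and minus the temperature times the third, make the electronic barrier a free energy of activation. The correction of +15.4 kcal/mol carries this step's electronic barrier, 3.0 kcal/mol, to the barrier in free energy, 18.4 kcal/mol. +14.3 kcal/mol is the entropy term by itself: where two molecules moved and turned freely, one unit does so at the saddle point, and the rest has become vibration. +14.3 kcal/mol is the median correction over 170 of the class's steps, and +13.3 kcal/mol to +15.2 kcal/mol holds four in five of them; the step told here lies over that range. The electronic barrier of a further step, raised by 14.3 kcal/mol, estimates the barrier in free energy; the margin, 1.0 kcal/mol, was enough for at least four in five counted steps. Here: 3.0 kcal/mol plus 14.3 kcal/mol makes 17.3 kcal/mol, against 18.4 kcal/mol computed: 1.1 kcal/mol apart, outside the margin.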